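`CC/[N:2]=[C:3](C)/[CH:4]=[C:8](/C)[O:7][C:9](C)=O>>CC[N:2](/[C:3](C)=[CH:4]\[C:8](C)=[O:7])[C:9](C)=O`

`C[C:9](=O)[O:7]/[C:8](C)=[CH:4]\[C:3](C)=[N:2]\C1CC1>>C[C:9](=O)[N:2](C1CC1)/[C:3](C)=[CH:4]\[C:8](C)=[O:7]`

Read from left to right, both reactions drawn here are of one class: each is a 1,5-shift of an acyl group from oxygen to nitrogen.

One thing separates these two starting materials: the group on N2 is an ethyl group in the ethyl member and a cyclopropyl group in the cyclopropyl member. The cyclopropyl group is a three-membered carbon ring. This varied group is bonded directly to N2, an atom that gains a bond in the reaction, and it stays there throughout. Everything else in the two molecules is the same. Each has an open backbone with an imine at one end and an enol acetate at the other: N2 is double-bonded to C3, C3 carries a methyl group and is joined to C4, C4 is double-bonded to C8, and C8 carries another methyl group and O7. O7 bears the acetyl group through its carbonyl carbon, C9. In both members the new bond is N2-C9 and the bond that breaks is O7-C9, so the acetyl group changes hands from oxygen to nitrogen. Along the backbone, N2-C3 drops to a single bond, C3-C4 rises to a double bond, C4-C8 drops to a single bond and C8-O7 rises to a double bond. Each product is an amide at N2, which bears the acetyl group, C3 and the ethyl or cyclopropyl group, with a ketone at C8 linked through the C3-C4 double bond.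

Each structure is optimised at B3LYP-D3(BJ)/def2-SVP, and the harmonic frequencies are computed on it at the same level; at 1.0 kcal/mol or less a gap counts as too close to call; a barrier means, for both members, the height above the reactant at its lowest located minimum; the level B3LYP-D3(BJ)/def2-SVP and the gas phase apply to every barrier here; 298.15 K and 1 atm, ideal gas, are the conditions of the free energies.

In electronic energy the calculation gives 5.4 kcal/mol for the ethyl member and 8.2 kcal/mol for the cyclopropyl member; the ethyl member's is the lower by 2.8 kcal/mol.

In free energy the barrier is 8.2 kcal/mol for the ethyl member and 9.9 kcal/mol for the cyclopropyl member, a gap of 1.7 kcal/mol with the ethyl member as the lower.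

Going from electronic energy to free energy, the barrier of the ethyl member moves by +2.8 kcal/mol, that of the cyclopropyl member by +1.7 kcal/mol; with its sign, as the cyclopropyl member's barrier less the ethyl member's, the gap reads +2.8 kcal/mol and then +1.7 kcal/mol: a move of 1.1 kcal/mol.

Over 171 counted pairs, made of 150 reactions of this class, the sizes of the moves have these medians: 2.2 kcal/mol for a barrier, 0.4 kcal/mol for a gap; for eight of ten gaps the move is 1.0 kcal/mol or less; the order that is called in electronic energy, in 104 pairs, stands in free energy in 93, is turned round in none and is too close to call in 11; this pair is among those counted.

When a further pair of the class is taken up, the gap in free energy is usually found within 1.0 kcal/mol of the gap in electronic energy; against a gap's 0.4 kcal/mol, a barrier's own median move is 2.2 kcal/mol: twice as much or more; these numbers are on the change of the kind of energy alone, not on how true the harmonic treatment is.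

For this pair the gap's move is 1.1 kcal/mol: beyond the 1.0 kcal/mol that covers eight cases of ten; the order of the two holds, with the ethyl member the lower in electronic energy as in free energy.

How often such an estimate holds was counted on some computed cases of the class; for further cases it may hold less often.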